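The task is to follow this step along its path and to say where the transition state lies, how high the barrier stands and how far the bond changes have come there. The reactant end of the path holds `FC(F)(F)c1ccc([S@H+:5][SiH2-:2])cc1`. S5 is bonded to a carbon of the benzene ring, to Si2 and to H5, and it carries a formal positive charge. Si2 is bonded to S5 and to two further hydrogens, and it carries a formal negative charge. The trifluoromethyl group stands on the ring carbon para to S5.

The reaction as drawn is `FC(F)(F)c1ccc([S@H+:5][SiH2-:2])cc1>>FC(F)(F)c1ccc([S:5][SiH3:2])cc1`. The step drawn here, read from left to right, is a shift of a hydrogen from sulfur to silicon in the Lewis adduct of a silylene with a single thiol molecule, the second half of the insertion into the S-H bond, computed in the gas phase. Two bonds are at stake: Si2-H5 forms and S5-H5 breaks. H5 is the one atom that changes its partner. S5 goes from three bonds on the left of the arrow to two on the right, and Si2 goes from three bonds to four. Both formal charges are gone on the right. Si2-S5 is drawn as a single bond on both sides of the arrow. The trifluoromethyl group and the ring keep every bond they have as drawn.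

The path from the reactant end to the product end is followed here with the atoms S5, H5 and Si2 in view. Unless something else is named, an energy here is an electronic energy at B3LYP-D3(BJ)/def2-SVP in the gas phase and a barrier is counted from the minimum at the reactant end of the path. Bond orders are Wiberg bond orders in the IAO basis and charges are IAO charges.

Where does the transition state lie? 59% of the stretch of the path in which the bonds change lies before the transition state. The atom to look at there is H5. The point at 59% of the stretch of the path in which the bonds change has an electronic energy at B3LYP-D3(BJ)/def2-SVP in the gas phase of 11.4 kcal/mol above the minimum at the reactant end of the path, with 1.67 Å for Si2-H5 (bond order 0.52), 1.61 Å for S5-H5 (0.45).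

How high is the barrier? The calculation gives a barrier of 11.4 kcal/mol at B3LYP-D3(BJ)/def2-SVP in the gas phase, in electronic energy, above the minimum at the reactant end of the path. Beside it stands a barrier of 16.4 kcal/mol at ωB97M-V/def2-TZVP//B3LYP-D3(BJ)/def2-SVP in the gas phase, in electronic energy, above the minimum at the reactant end of the path.

How far have the bond changes come at the transition state? Judged by how far the bond changes have come at the transition state, 55% on average (under 40% early, over 60% late), the transition state is central; the per cent of the stretch says where it lies on the way, which is another measure. The path has a single stage.

Then the two bonds to read are again Si2-H5 and S5-H5. The point at 98% of the stretch of the path in which the bonds change has an electronic energy at B3LYP-D3(BJ)/def2-SVP in the gas phase of 4.1 kcal/mol above the minimum at the reactant end of the path, with 1.50 Å for Si2-H5 (bond order 0.88), 2.06 Å for S5-H5 (0.10). The path goes on beyond the point at 98% of that stretch: the energy there is still 51.6 kcal/mol above the minimum at the product end of the path. The step has a -47.5 kcal/mol reaction energy at B3LYP-D3(BJ)/def2-SVP in the gas phase, in electronic energy, between the minima at the two ends of the path.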